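`CC(C)(C)O[C@@H:5]1[CH2:4][C:6](C(F)(F)F)=[N:1]1`

Start with the bonds and trust only the drawing. C4-C5 has to break in `CC(C)(C)O[C@@H:5]1[CH2:4][C:6](C(F)(F)F)=[N:1]1>>CC(C)(C)O/[CH:5]=[N:1]/[C:6](C(F)(F)F)=[CH2:4]`. Read off the two sides of the arrow, C4-C6 rises to a double bond, N1-C5 rises to a double bond, and C6-N1 drops to a single bond.

What else does the drawing allow us to say for certain? The reactant is a four-membered ring. Its ring atoms are N1, C5, C4 and C6. C5 carries a hydrogen and the tert-butoxy group, and it is joined to N1 by a single bond. C4 is a methylene group that links C5 to C6. C6 carries the trifluoromethyl group and is joined to N1 by a double bond. On the right of the arrow the ring is gone: N1 stands between C5 and C6, C5 still carries its hydrogen and the tert-butoxy group, and C4 is a methylene end on C6. C5 is a stereocentre on the left and is none on the right. Neither the tert-butoxy group nor the trifluoromethyl group has a bond that breaks as drawn.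

As drawn, from left to right, this step is a four-electron ring opening of a 1-azetine.

The drawing holds no heights and no distances, so those have to come from the calculation. The ground rules come in here: the level is B3LYP-D3(BJ)/def2-SVP in the gas phase and the energies are given in electronic energy, unless something else is named; a barrier is counted from the minimum at the reactant end of the path. Bond orders are Wiberg bond orders in the IAO basis. Along the path the bonds change in one stage.

Where does the transition state lie? The transition state comes at 40% of the stretch of the path in which the bonds change.

A place on the path is one measure, so test it with a second: how far has the bond change come at the transition state? Judged by how far the bond change has come at the transition state, 43% (under 40% early, over 60% late), the transition state is central; the per cent of the stretch says where it lies on the way, which is another measure.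

And how high is that transition state? The calculation finds a barrier in electronic energy above the minimum at the reactant end of the path at B3LYP-D3(BJ)/def2-SVP in the gas phase that comes to 18.0 kcal/mol. Beside it stands a barrier in electronic energy above the minimum at the reactant end of the path at ωB97M-V/def2-TZVP//B3LYP-D3(BJ)/def2-SVP in the gas phase that comes to 20.4 kcal/mol.

Now look hard at the breaking bond itself: how long is C4-C5 at the top of the climb, and what bond order does it keep? 40% into the stretch of the path in which the bonds change, the electronic energy at B3LYP-D3(BJ)/def2-SVP in the gas phase stands at 18.0 kcal/mol above the minimum at the reactant end of the path; C4-C5 is 2.03 Å long (bond order 0.55).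

Stay with C4 and C5, and ask for the exact place: at what point of the stretch is C4-C5 half changed? C4-C5 is half changed at 44% of the stretch of the path in which the bonds change.

One more check on the same two atoms: how much of C4-C5 is left towards the close of the stretch? 97% into the stretch of the path in which the bonds change, the electronic energy at B3LYP-D3(BJ)/def2-SVP in the gas phase stands at 3.2 kcal/mol below the minimum at the reactant end of the path; C4-C5 is 2.48 Å long (bond order 0.10).

The point at 97% of that stretch is not the path's end: its energy stands 20.4 kcal/mol above the minimum at the product end of the path.

The step as a whole has a reaction energy in electronic energy between the minima at the two ends of the path at B3LYP-D3(BJ)/def2-SVP in the gas phase that comes to -23.6 kcal/mol.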